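On seeing `C(/[CH:7]=[CH:5]/C=C(/CCC=C(C)C)C)(O)=O.C1[CH:3]=[CH:1][CH:9]=[CH:4]1.C(F)(F)(F)c1cc(cc(C(F)(F)F)c1)NC(=S)Nc1cc(C(F)(F)F)cc(c1)C(F)(F)F>>[C@@H:4]12C[C@@H:3]([C@H:7](C(O)=O)[C@H:5]1/C=C(\C)CCC=C(C)C)[CH:1]=[CH:9]2.c1(NC(Nc2cc(C(F)(F)F)cc(c2)C(F)(F)F)=S)cc(cc(C(F)(F)F)c1)C(F)(F)F`, the forecaster thought of the cyclopentadiene as the four-carbon component and of C5-C7 as the two-carbon component. In kind, the step is a Diels-Alder reaction of an unsaturated carbonyl compound with a thiourea beside it. In the substrate, C7 carries the carboxyl group and C5 carries the alkenyl chain. In the cyclopentadiene, C4 and C3 are the ends of the diene, with C9 and C1 between them. Two bonds form, C5-C4 and C7-C3. In the drawn product, C5-C7, C4-C9 and C1-C3 are single bonds and C9-C1 is a double bond. The diaryl thiourea stands unchanged on both sides of the arrow.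

The forecaster had the drawings, the changing bonds, the method and what was asked, but no number. The forecaster reasoned that the diaryl thiourea should bind the carbonyl oxygen of the acid and polarise C5-C7. The forecaster assumed that the partners would lie associated at the minimum. It reasoned that this association would add to the barrier. The forecaster expected the locked reactive shape of the cyclopentadiene to favour a smaller barrier, and it expected the activated carboxyl group to do the same. The forecaster expected the alkenyl group on C5 to work against both effects through hindrance and through conjugation that would be partly given up. The forecaster judged these effects against one another to reach a single figure for the barrier.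

For the two new bonds, the forecaster reasoned that the carboxyl group would make C5 the electrophilic end, so C5-C4 should run ahead of C7-C3. The forecaster expected the bound thiourea to strengthen this preference. It expected the alkenyl group to stabilise density at C5 and to hinder approach there, which should moderate the imbalance. The forecaster concluded that the two lengths should differ moderately and that C5-C4 should be the shorter.

A neural network potential named OrbMol v2 yielded both energies and geometries. The potential imitates ωB97M-V with def2-TZVPD. A small network trained on like steps at the potential's target DFT level corrected geometries and energies alike. In what follows, gas-phase electronic energy is meant, measured from the minimum on the reactant side; in that minimum the molecules lie together as one complex. The calculation shows a barrier of 20.5 kcal/mol. The blind forecast of 16.0 kcal/mol for the barrier came out 4.5 kcal/mol too low. For the step as a whole there is a reaction energy of -18.3 kcal/mol, from the first minimum to the last, the products lying together as one complex. One conformer and arrangement of the partners was followed, and a lower one is not ruled out.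

For the bonds that change, GFN2-xTB yielded the bond orders, of Wiberg's kind. Within the substrate, the saddle point shows a C5-C7 bond order of 1.36 in the transition state. Within the cyclopentadiene, the same structure shows a C4-C9 bond order of 1.42, a C9-C1 bond order of 1.41 and a C1-C3 bond order of 1.47. Between the two partners stand a C5-C4 bond order of 0.38 and a C7-C3 bond order of 0.26.

The two new bonds can then be compared in their final form. The product shows C5-C4 at 1.57 Å at the product end and C7-C3 measuring 1.56 Å in the path's last minimum. The optimised saddle point shows C5-C4 of length 2.09 Å. The guess of 2.17 Å for C5-C4 lay 0.08 Å too long. The computed geometry also has C7-C3 of length 2.28 Å at the saddle point. The forecast of 2.36 Å for C7-C3 ended up 0.08 Å too long. The drawing leaves out a hydrogen bond from a hydrogen on nitrogen of the diaryl thiourea to a carbonyl oxygen, present at all three points. A hydrogen bond that is not drawn joins another hydrogen on nitrogen of the diaryl thiourea to a carbonyl oxygen at all three points. The carbonyl group on the alkene lies under the diene (endo), and the other approach is not told here.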